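`C=C/[CH:4]=[N+:6](\C)[CH2-:2].c1coc([C:3]#[CH:8])n1`

Five atoms make the ring in which the bonds change: C2, N6, C4, C3 and C8. I write the step out in full: `C=C/[CH:4]=[N+:6](\C)[CH2-:2].c1coc([C:3]#[CH:8])n1>>C=C[C@@H:4]1[N:6](C)[CH2:2][CH:8]=[C:3]1c1ncco1`. As drawn, from left to right, this step is a 1,3-dipolar cycloaddition of an azomethine ylide to an alkyne. Partner A is `C=C/[CH:4]=[N+:6](/[CH2-:2])C`, which bears C2, C4 and N6, and partner B is `[CH:8]#[C:3]c1ncco1`, which bears C3 and C8.

Now I read the drawing. Two bonds form: C4-C3 and C2-C8. No bond is drawn as breaking. C4-N6 is drawn double on the left and single on the right. C3-C8 is drawn triple on the left and double on the right. Next, the neighbours. C4 carries a vinyl group. N6 carries a methyl group and a formal plus. C2 is a methylene end with a formal minus. C3 carries a five-membered ring with oxygen and nitrogen in it. C8 carries a hydrogen.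

That leaves me three questions. Do the two new bonds form in one go? Which of them moves first? Which partner gives up electrons?

I start at the saddle point. The optimised structure has lengths of 2.75 Å for C4-C3 and 2.39 Å for C2-C8 at the transition state. The path ends with a C4-C3 distance of 1.52 Å at the product end of the path and a C2-C8 distance of 1.50 Å.

I need bond orders now, and I fix my terms: the charges are IAO charges and the bond orders are of Wiberg's kind, in the IAO basis, at B3LYP-D3(BJ)/def2-SVP. How far has each new bond come? C4-C3 has covered 9% of the way to its product bond order at the transition state, and C2-C8 has covered 21% of the way to its product bond order. The two forming bonds have made 15% of their change in bond order on average. Where does that place the saddle point? The saddle point is early. And the bonds drawn as multiple? They stand at a bond order of 2.59 for C3-C8 at the transition state and a bond order of 1.33 for C4-N6.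

Back to my first two questions. Along the path the bonds change in one stage, and along the path C2-C8 changes before C4-C3. What moves in the mode that crosses the saddle? The calculation finds a single imaginary frequency of 245i cm-1. Of the stretching of the two forming bonds in the imaginary mode, C2-C8 makes up 87%.

Energies come in from here on: here the level is ωB97M-V/def2-TZVP//B3LYP-D3(BJ)/def2-SVP in the gas phase, energies are told in electronic energy and a barrier is measured from the separated molecules, save where something else is named.

I take the third question. Which pair of frontier orbitals lies closer? The gap from the HOMO of partner B to the LUMO of partner A at B3LYP-D3(BJ)/def2-SVP, 5.9 eV, is larger than the gap from the HOMO of partner A to the LUMO of partner B at B3LYP-D3(BJ)/def2-SVP, 2.8 eV. And the charge itself? Partner A has given up 0.19 e of charge at the transition state, and partner B has taken up 0.19 e of charge at the transition state.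

Now the height of the step. The calculation gives a barrier of 3.7 kcal/mol at ωB97M-V/def2-TZVP//B3LYP-D3(BJ)/def2-SVP in the gas phase, in electronic energy, above the complex of the two partners. Next comes a barrier of -3.9 kcal/mol at ωB97M-V/def2-TZVP//B3LYP-D3(BJ)/def2-SVP in the gas phase, in electronic energy, above the separated molecules. The minus sign means that the saddle point lies below the separated molecules, which first bind to a complex 7.6 kcal/mol below them. Where does the step end? It closes with a reaction energy of -88.3 kcal/mol at ωB97M-V/def2-TZVP//B3LYP-D3(BJ)/def2-SVP in the gas phase, in electronic energy, between the separate, relaxed molecules of the two sides.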